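Let us start with what is drawn. One partner is `C[C:5]#[N:8]`: a methyl group sits on the nitrile carbon C5, and C5 carries a triple bond to N8, which has nothing else attached. The other partner is `N[NH:6][CH:2]=O`: N6 bears one hydrogen and a terminal amino group, and it is bonded to the formyl carbon C2, which has its own hydrogen and a carbonyl oxygen. In the product `C/[C:5](=[N:8]/[CH:2]=O)[NH:6]N` the formyl group sits on N8, while N6 keeps its hydrogen and its amino group and is now attached to C5.

So we can write the bookkeeping on the board. C5-N6 forms. N8-C2 forms. N6-C2 breaks. The bond between C5 and N8, drawn triple on the left, is drawn double on the right. The four reacting atoms C5, N6, C2 and N8 make up a ring of four atoms at the transition state.

What would one say from the structures alone? The forecaster reasoned that a neutral nitrogen adding to a plain nitrile should be difficult. It reasoned that the methyl group on C5 and the formyl group on N6 should each make this addition harder, and that the transfer of the formyl group should give some energy back. On timing, the forecaster argued that N8 should only have the electrons to attack C2 once N6 is attached to C5. It pictured the formyl transfer as addition and then elimination, so that N8-C2 would be made before N6-C2 lets go. The forecaster concluded that the transition state would be late, and that the path would run in two stages under a single barrier.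

Now we walk the path. Two conventions go on the board beforehand: barriers are counted from the complex of the two partners; unless something else is named they are given in electronic energy, in the gas phase, at B3LYP-D3(BJ)/def2-SVP, and the bond orders are of Wiberg's kind, in the IAO basis.

Where does the top of the hill lie? In the calculation the transition state comes at 25% of the stretch of the path in which the bonds change. About that position, the blind forecast that the transition state would be late does not hold: judged by how far the bond changes have come, the transition state is early.

How high is it? At the saddle point we have a barrier in electronic energy above the complex of the two partners at B3LYP-D3(BJ)/def2-SVP in the gas phase that comes to 58.3 kcal/mol. Beside it we write the second level, which has a barrier in electronic energy above the complex of the two partners at ωB97M-V/def2-TZVP//B3LYP-D3(BJ)/def2-SVP in the gas phase that comes to 59.8 kcal/mol. On the height, then: the blind forecast of 39.0 kcal/mol for the barrier in electronic energy above the complex of the two partners at B3LYP-D3(BJ)/def2-SVP in the gas phase came out 19.3 kcal/mol too low.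

Past the top, we look at three bonds of the four-membered ring at once, and in particular at what still ties C2 to N6. The computed path says that at 49% of the stretch of the path in which the bonds change the electronic energy at B3LYP-D3(BJ)/def2-SVP in the gas phase is 37.5 kcal/mol above the complex of the two partners, with C5-N6 at 1.44 Å (bond order 0.97), N8-C2 at 1.55 Å (0.86), N6-C2 at 1.95 Å (0.30).

Do the two bonds at C2 change one by one? For the making of the new bond, N8-C2 is half changed at 36% of the stretch of the path in which the bonds change, and for the old one N6-C2 is half changed at 33% of that stretch. The blind forecast that N8-C2 would change before N6-C2 along the path does not hold: along the path N6-C2 and N8-C2 change together. As to the form of the path as a whole, the forecast that the path would run in two stages does not hold: the path runs in one stage.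

What remains is the product end, where we check the distance between N6 and the departed formyl carbon, and the two bonds of the new chain: at 99% of the stretch of the path in which the bonds change the electronic energy at B3LYP-D3(BJ)/def2-SVP in the gas phase is 6.2 kcal/mol above the complex of the two partners, with C5-N6 at 1.39 Å (bond order 1.16), N8-C2 at 1.38 Å (1.16), N6-C2 at 2.92 Å (0.01).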